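What bonds change in the step `c1ccc(/[CH:9]=[CH:7]/[CH2:8][O:3][C:2]#[N:5])cc1>>c1ccc([C@H:9]([N:5]=[C:2]=[O:3])[CH:7]=[CH2:8])cc1`, and how high is its barrier?

N5-C9 has to form and O3-C8 has to break. The step drawn here, read from left to right, is a [3,3]-sigmatropic rearrangement of an allylic cyanate or thiocyanate to an isocyanate or isothiocyanate.

The reactant is a neutral molecule whose reacting atoms form an open chain. C8 is a methylene carbon bound to O3, C7 carries one hydrogen, and C9 carries one hydrogen and a phenyl ring. C7 and C9 share a double bond, drawn trans. O3 links C8 to C2, the carbon of the cyano group, and C2 is triply bonded to N5. Along the chain, C2, O3, C8 and C7 lie between N5 and C9, the two atoms that have to bond.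

Four further bonds change order in the same step. C2-O3 rises to a double bond and N5-C2 drops to a double bond, so the triple bond of the cyano group gives way to the two double bonds of an isocyanate group. C8-C7 rises to a double bond and C7-C9 drops to a single bond, so the carbon-carbon double bond moves along the allyl unit by one position. At the saddle point the reacting atoms N5, C2, O3, C8, C7 and C9 form a ring of six atoms.

The product holds the new N5-C9 bond. C9 now bears a hydrogen, the phenyl ring, the nitrogen of the isocyanate group and a vinyl group made of C7 and C8, with C8 as its terminal methylene. These four different groups make C9 a stereocentre, and the product is drawn as one enantiomer. None of the bonds of the phenyl ring stands among those that change.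

Counted from the reactant at its lowest located minimum: electronic energies, gas phase, geometries from B3LYP-D3(BJ)/def2-SVP throughout. +5.0 kcal/mol: by so much this step's barrier moves from B3LYP-D3(BJ)/def2-SVP, 13.0 kcal/mol, to ωB97M-V/def2-TZVP, 18.0 kcal/mol. Among the 165 steps of its class computed alike the median move is +5.1 kcal/mol; between +4.1 kcal/mol and +6.9 kcal/mol lie eight of ten: this step lies inside that span. A next step of this class computed alike: its barrier at B3LYP-D3(BJ)/def2-SVP plus the class's median, give or take 1.8 kcal/mol, is what to expect at ωB97M-V/def2-TZVP: it held in eight of ten or more of these steps. On this step itself 13.0 kcal/mol with the median added gives 18.1 kcal/mol, 0.1 kcal/mol from the 18.0 kcal/mol at ωB97M-V/def2-TZVP: within that allowance.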